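Bonds to keep straight in `COc1ccccc1[N+:6]([CH-:1][C:7](C)=[CH2:5])=[CH2:2]>>COc1ccccc1[N:6]1[CH:1]=[C:7](C)[CH2:5][CH2:2]1`: C2-C5 forms between the two methylene ends, N6-C2 drops to a single bond, C7-C5 drops to a single bond, C1-C7 rises to a double bond, and nothing breaks outright. Now the reactant, atom by atom. N6 carries the formal plus charge and is bonded to three carbons: C2, C1 and a carbon of the aromatic ring. C2 is a bare methylene end, drawn double to N6. C1 carries the formal minus charge and one hydrogen, and it links N6 to C7. C7 bears a methyl group and is drawn double to C5, the other methylene end. The aromatic ring on N6 is a benzene ring with a methoxy group ortho to the nitrogen. Read along the chain, the heavy atoms run C2, N6, C1, C7, C5, with a methylene carbon at each terminus. The product is neutral and has a new five-membered ring that contains the nitrogen. Neither N6 nor C1 has a formal charge now, and C2 and C5 are saturated ring carbons.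

49 reactions that we have computed ourselves make up a card (the numbers of one class's reactions, counted together) of this reaction's class: each is, as drawn, a 1,5-electrocyclisation of a C-vinyl azomethine ylide; they all start from an N-methyl azomethine ylide with a CH2 end and a 1-substituted vinyl group on its other carbon, or an azomethine ylide with a CH2 end and a prop-1-en-2-yl group on its other carbon and a carbon group on nitrogen. A barrier counts from the minimum at the reactant end of the path; all energies are electronic, at ωB97M-V/def2-TZVP//B3LYP-D3(BJ)/def2-SVP in the gas phase. Half of the card's barriers lie under 8.8 kcal/mol, half over it; the middle eight tenths reach from 7.5 kcal/mol to 10.5 kcal/mol. Tried on its own members, each left out in turn, the median of the others misses the calculated barrier by 1.0 kcal/mol on the mean; 88% of these estimates lie within two kcal/mol. Made without this reaction, the estimate is 8.8 kcal/mol. This reaction's barrier from the calculation itself is 8.8 kcal/mol. That lies inside the span of the card's middle eight tenths. Estimate and calculation agree to the tenth, where the card's mean error is 1.0 kcal/mol. At the saddle point, for C2-C5 the card's middle eight tenths run from 2.43 Å to 2.54 Å, the card's estimate is 2.50 Å, the calculated length 2.52 Å.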